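The question is which bonds change in `C[c:7]1[n:5][n:6](Cc2ccccc2)[c:3](=O)[o:1]1>>C[C:7]#[N+:5][N-:6]Cc1ccccc1.O=[C:3]=[O:1]` and what barrier this step carries. A methyl group sits on C7, a benzyl group sits on N6, and C3 carries a carbonyl oxygen outside the ring. As drawn, from left to right, this step is a loss of carbon dioxide from a 1,3,4-oxadiazol-2(3H)-one to a nitrile imine.

The reactant has a five-membered ring, which runs O1, C3, N6, N5, C7 and back to O1. C7 stands between O1 and N5, and the methyl group is its one substituent outside the ring. N5 carries no substituent. N6 stands between N5 and C3, and its substituent is the benzyl group, a methylene joined to a phenyl ring. C3 stands between N6 and O1 and holds the unlabelled oxygen by a double bond. The methyl group and the benzyl group stay on their atoms from left to right, and none of their bonds is among those that change. Two bonds break, both of them in the five-membered ring: C7-O1 breaks, and N6-C3 breaks in the same step. These two breaks part O1, C3 and the carbonyl oxygen from C7, N5 and N6. The fragment holding C3 is carbon dioxide, `O=[C:3]=[O:1]`, in which C3-O1 is a double bond. The other fragment is the open chain `C[C:7]#[N+:5][N-:6]Cc1ccccc1`: C7-N5 is drawn as a triple bond, N5 bears a formal positive charge and N6 a formal negative charge, and the phenyl ring is the one ring left in it.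

The geometries come from B3LYP-D3(BJ)/def2-SVP; the barriers, electronic energies in the gas phase, count from the reactant at its lowest located minimum. This step's barrier is 56.9 kcal/mol at M06-2X/def2-TZVP and 58.3 kcal/mol at ωB97M-V/def2-TZVP: it moves by +1.4 kcal/mol. Eight of ten of the 35 steps of its class computed alike show a move between +0.5 kcal/mol and +1.4 kcal/mol, with a median of +0.7 kcal/mol: this step lies at the upper edge of that span. For a next step of this class computed alike: add the class's median to the barrier at M06-2X/def2-TZVP and allow for 0.7 kcal/mol: so near the sum came to the barrier at ωB97M-V/def2-TZVP in eight of ten or more of these steps. Tried on this step: 57.6 kcal/mol expected, 58.3 kcal/mol found at ωB97M-V/def2-TZVP: off by 0.7 kcal/mol, inside the allowance.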